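Read the groups off the drawing with me, starting from the whole reaction: `C/[N+:6]([CH2-:4])=[CH:2]/C.C[CH:3]=[CH2:7]>>C[N:6]1[CH2:4][C@@H:3](C)[CH2:7][C@H:2]1C`. In the left-hand partner, N6 carries a methyl group and stands between two carbons. One is C2, which bears a methyl group and a hydrogen and is drawn with a double bond to N6. The other is C4, a methylene end. In the right-hand partner, C3 bears a methyl group and C7 is a methylene end, and these two atoms share the double bond. You can see that each partner offers one carbon with a methyl group and one methylene end. As drawn, from left to right, this step is a 1,3-dipolar cycloaddition of an azomethine ylide to an alkene.

Now follow the labels. C2 is joined to C7 in the product, and C4 is joined to C3, so C2-C7 and C4-C3 are the two new bonds. C2-N6 drops to a single bond, and C7-C3 drops to a single bond. Walk around the product and you pass N6, C4, C3, C7 and C2, a ring of five atoms, with the three methyl groups still on N6, C2 and C3. The transition state on this path is exo.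

What is open? We want the place of the transition state, the height of the climb to it, and the way the two new bonds share the work. Let us fix our terms for these. The level is B3LYP-D3(BJ)/def2-SVP in the gas phase, the energies are given in electronic energy and a barrier is counted from the complex of the two partners, unless something else is named. By bond order is meant the Wiberg bond order in the IAO basis, by charge the IAO charge.

Where does the transition state lie? 33% of the stretch of the path in which the bonds change lies before the transition state. And how far have the bond changes come there? Judged by how far the bond changes have come at the transition state, 25% on average (under 40% early, over 60% late), the transition state is early; the per cent of the stretch says where it lies on the way, which is another measure. Which of the two new bonds has come further at that place? At the transition state, C2-C7 and C4-C3 are about equally far along.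

How high is the climb? The calculation puts it at a 4.5 kcal/mol barrier in electronic energy above the complex of the two partners at B3LYP-D3(BJ)/def2-SVP in the gas phase. The same climb comes to a 6.2 kcal/mol barrier in electronic energy above the complex of the two partners at ωB97M-V/def2-TZVP//B3LYP-D3(BJ)/def2-SVP in the gas phase.

Now look at C2 and C7, and at C4 and C3: at 49% of the stretch of the path in which the bonds change, the electronic energy at B3LYP-D3(BJ)/def2-SVP in the gas phase is 1.5 kcal/mol above the complex of the two partners, with C2-C7 at 2.26 Å (bond order 0.47), C4-C3 at 2.29 Å (0.47).

Do C2-C7 and C4-C3 change together or one after the other? Along the path C2-C7 and C4-C3 change together. Take each bond on its own: C2-C7 reaches half of its change at 51% of the stretch of the path in which the bonds change, and C4-C3 reaches half of its change at 52% of that stretch. Along the path the bonds change in one stage.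

Look once again at C2-C7 and C4-C3: at 99% of the stretch of the path in which the bonds change, the electronic energy at B3LYP-D3(BJ)/def2-SVP in the gas phase is 50.6 kcal/mol below the complex of the two partners, with C2-C7 at 1.65 Å (bond order 0.95), C4-C3 at 1.67 Å (0.94).

From the point at 99% of that stretch the energy has 11.1 kcal/mol yet to fall to the minimum at the product end of the path. For the step as a whole, the calculation gives a reaction energy of -61.7 kcal/mol in electronic energy between the minima at the two ends of the path at B3LYP-D3(BJ)/def2-SVP in the gas phase.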